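Question: in the step `C[C:3]#[N+:1][O-:6].CO[C:8]1=[CH:7]CCCC1=O>>CO[C@@:8]12C(=O)CCC[C@@H:7]1[C:3](C)=[N:1][O:6]2`, which bonds change, and how high is the barrier?

The bonds change in a ring of five atoms at the transition state: C3, N1, O6, C8 and C7. Three of these atoms belong to the nitrile oxide. There C3 carries a methyl group and is triply bonded to N1, N1 is singly bonded to O6, and the formal charges stand on N1 (positive) and O6 (negative). The other two atoms belong to the ring ketone, where C7 and C8 are the two ends of the carbon-carbon double bond. C7 bears one hydrogen and a methylene group of the six-membered ring. C8 bears a methoxy group and stands next to the ketone carbon.

The product as drawn tells which ends join: C3 is bonded to C7, and O6 is bonded to C8. Two bonds form, C3-C7 and O6-C8, and none breaks. C7-C8 drops to a single bond. C3-N1 drops to a double bond. N1-O6 is drawn as a single bond on both sides, and the product as drawn carries no formal charges. C8 now has four single bonds, to the methoxy oxygen, O6, the ketone carbon and C7. C7 has four as well, to hydrogen, C3, C8 and the methylene group. Both are stereocentres in the product. The methyl group, the methoxy group and the ketone are carried through as drawn, and the product holds two fused rings: the six-membered carbon ring and a new five-membered ring with oxygen and nitrogen side by side. All of this is one step, so one saddle point stands between the two reactants and the product.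

No structure was relaxed in a solvent: each number there rests on single points at the gas-phase geometries and is set against the gas phase; energies are electronic, at B3LYP-D3(BJ)/def2-SVP, the barrier counted from the complex of the two partners; 0.5 kcal/mol or less counts as about the same.

The calculation finds for this step a barrier of 11.6 kcal/mol in the gas phase.

With the conductor-like model, acetonitrile lowers the barrier by 0.2 kcal/mol; toluene lowers it by 0.1 kcal/mol: both count as about the same as in the gas phase.

With SMD, acetonitrile raises the barrier by 0.2 kcal/mol; toluene raises it by 0.6 kcal/mol: the first counts as about the same as in the gas phase.

The two continuum models part most for toluene: SMD gives a barrier 0.7 kcal/mol higher than the conductor-like model.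

The charges are IAO charges.

The labelled atoms are the nitrile carbon C3, the nitrogen N1 and the oxygen O6 of the nitrile oxide and the ring carbons C7 and C8 of the ketone; at them C3-C7 and O6-C8 form, while C7-C8 drops to a single bond and C3-N1 drops to a double bond.

Signs aside, the labelled atoms bear about as much charge at the transition state as at the reactant end of the path.

Take 100 steps computed alike whose labelled atoms bear about as much charge, signs aside, at the transition state: acetonitrile in the conductor-like model lowers the barrier in 51 of them, leaves it about the same in 33 and raises it in 16; this step is among the 33 with about the same barrier; in SMD acetonitrile leaves this step's barrier about the same.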